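Start with the drawing, and read it with me: `C[C:4](=[O:2])/[CH:3]=[CH:8]/C(F)(F)F.CC(C)O[CH:1]=[CH2:7]>>CC(C)O[C@H:1]1[O:2][C:4](C)=[CH:3][C@@H:8](C(F)(F)F)[CH2:7]1`. What sits on the reacting atoms? C8 carries the trifluoromethyl group, C4 carries a methyl group and is double-bonded to O2, C1 carries the isopropoxy group through its oxygen, and C7 is a methylene end. Which bonds have to change? C8-C7 and O2-C1 form, and a six-membered ring closes. In that ring C3-C4 rises to a double bond, while C8-C3, C4-O2 and C7-C1 each drop to a single bond. The step drawn here, read from left to right, is a hetero-Diels-Alder reaction of a heterodiene with an alkene. The transition state in the calculation has a ring of six reacting atoms and is endo, with isopropoxy as the reference group.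

So how high is the barrier, and what exactly do you quote when you answer? One saddle point can carry several correct numbers, so let us name the convention. Energies are given in electronic energy at ωB97M-V/def2-TZVP//B3LYP-D3(BJ)/def2-SVP in the gas phase and a barrier is counted from the separated molecules, unless something else is named. On that convention, the calculation gives the step a barrier that comes to 13.6 kcal/mol in electronic energy above the separated molecules at ωB97M-V/def2-TZVP//B3LYP-D3(BJ)/def2-SVP in the gas phase.

Now walk through the kinds of energy, one at a time. Zero-point energy is the vibrational energy that a molecule keeps even in its lowest vibrational state. With that term included, you get a barrier that comes to 15.1 kcal/mol in electronic energy with zero-point energy above the separated molecules at ωB97M-V/def2-TZVP//B3LYP-D3(BJ)/def2-SVP in the gas phase. What about enthalpy? The calculation places the step at a barrier that comes to 14.5 kcal/mol in enthalpy above the separated molecules at ωB97M-V/def2-TZVP//B3LYP-D3(BJ)/def2-SVP in the gas phase. And free energy? Here you find a barrier that comes to 28.8 kcal/mol in free energy (harmonic, 1 atm) above the separated molecules at ωB97M-V/def2-TZVP//B3LYP-D3(BJ)/def2-SVP in the gas phase. The barrier, counted from the separated molecules, rises by 15.2 kcal/mol when free energy (harmonic, 1 atm) takes the place of electronic energy at B3LYP-D3(BJ)/def2-SVP in the gas phase. What do the low modes do? Treated after Grimme, they give a barrier that comes to 29.6 kcal/mol in free energy (low modes after Grimme, 1 atm) above the separated molecules at ωB97M-V/def2-TZVP//B3LYP-D3(BJ)/def2-SVP in the gas phase. Next, change the standard state. The harmonic treatment then gives a barrier that comes to 26.9 kcal/mol in free energy (harmonic, 1 M) above the separated molecules at ωB97M-V/def2-TZVP//B3LYP-D3(BJ)/def2-SVP in the gas phase. The Grimme treatment gives a barrier that comes to 27.7 kcal/mol in free energy (low modes after Grimme, 1 M) above the separated molecules at ωB97M-V/def2-TZVP//B3LYP-D3(BJ)/def2-SVP in the gas phase.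

Now keep the geometries and change the method. Level after level on the same structures (the saddle point and the minima on both sides, from B3LYP-D3(BJ)/def2-SVP), the barrier in electronic energy above the separated molecules in the gas phase reads 6.6 kcal/mol at B3LYP-D3(BJ)/def2-SVP, 4.9 kcal/mol at PBE0-D3(BJ)/def2-SVP, 12.4 kcal/mol at ωB97X-D/6-311+G(d,p) and 13.6 kcal/mol at ωB97M-V/def2-TZVP. How does each compare with the method that made the geometry? Take two of them in turn. Going from B3LYP-D3(BJ)/def2-SVP to PBE0-D3(BJ)/def2-SVP//B3LYP-D3(BJ)/def2-SVP, in electronic energy in the gas phase, lowers the barrier, counted from the separated molecules, by 1.7 kcal/mol. Next, going from B3LYP-D3(BJ)/def2-SVP to ωB97X-D/6-311+G(d,p)//B3LYP-D3(BJ)/def2-SVP, in electronic energy in the gas phase, raises the barrier, counted from the separated molecules, by 5.8 kcal/mol.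

Where does the step lead? The path ends with a reaction energy that comes to -31.1 kcal/mol in electronic energy between the minima at the two ends of the path at B3LYP-D3(BJ)/def2-SVP in the gas phase. The same path shows a reaction energy that comes to -33.4 kcal/mol in electronic energy between the minima at the two ends of the path at ωB97M-V/def2-TZVP//B3LYP-D3(BJ)/def2-SVP in the gas phase.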